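In `N#Cc1cccc([N:2]=[N+:5]=[N-:3])c1.C[C:6](C)=[CH:8][N+](=O)[O-]>>C[C:6]1(C)[N:2](c2cccc(C#N)c2)[N:5]=[N:3][C@@H:8]1[N+](=O)[O-]`, two bonds form: N2-C6 and N3-C8. N2 and N3 are the two ends of the azide, with N5 between them, and C6 and C8 are the two ends of the alkene. C6-C8 drops to a single bond, and so does N2-N5. N2 carries the benzene ring with its cyano group, C6 carries two methyl groups, and C8 carries the nitro group. The product holds a five-membered ring.

The step drawn here, read from left to right, is a 1,3-dipolar cycloaddition of an azide to an alkene.

How high is the pass between the separated molecules and this ring, and does that height stay one number once the way of counting changes? Here the level is ωB97M-V/def2-TZVP//B3LYP-D3(BJ)/def2-SVP in the gas phase, energies are told in electronic energy and a barrier is measured from the separated molecules, save where something else is named. On that footing the calculation finds a barrier of 18.5 kcal/mol at ωB97M-V/def2-TZVP//B3LYP-D3(BJ)/def2-SVP in the gas phase, in electronic energy, above the separated molecules.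

What happens to that figure once the vibrations enter the count? The saddle point then stands at a barrier of 19.4 kcal/mol at ωB97M-V/def2-TZVP//B3LYP-D3(BJ)/def2-SVP in the gas phase, in electronic energy with zero-point energy, above the separated molecules. The next kind of energy brings a barrier of 18.9 kcal/mol at ωB97M-V/def2-TZVP//B3LYP-D3(BJ)/def2-SVP in the gas phase, in enthalpy, above the separated molecules. Free energy carries the count on to a barrier of 32.9 kcal/mol at ωB97M-V/def2-TZVP//B3LYP-D3(BJ)/def2-SVP in the gas phase, in free energy (harmonic, 1 atm), above the separated molecules.

How are the soft vibrations handled? The treatment of low modes after Grimme gives each vibration an entropy between that of a harmonic oscillator and that of a free rotor, closer to the rotor the softer the vibration, while zero-point energy and enthalpy stay harmonic. With that treatment the calculation arrives at a barrier of 33.8 kcal/mol at ωB97M-V/def2-TZVP//B3LYP-D3(BJ)/def2-SVP in the gas phase, in free energy (low modes after Grimme, 1 atm), above the separated molecules.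

Does the standard state move the figure as well? Two further values stand beside these, a barrier of 31.0 kcal/mol at ωB97M-V/def2-TZVP//B3LYP-D3(BJ)/def2-SVP in the gas phase, in free energy (harmonic, 1 M), above the separated molecules and a barrier of 32.0 kcal/mol at ωB97M-V/def2-TZVP//B3LYP-D3(BJ)/def2-SVP in the gas phase, in free energy (low modes after Grimme, 1 M), above the separated molecules.

What do other levels make of the same geometries? With the saddle point and the minima on both sides kept as optimised at B3LYP-D3(BJ)/def2-SVP, the barrier in electronic energy above the separated molecules in the gas phase comes to 13.5 kcal/mol at B3LYP-D3(BJ)/def2-SVP, 22.5 kcal/mol at B3LYP/6-31G(d), 21.8 kcal/mol at M06-2X/def2-TZVP, 17.1 kcal/mol at PBE0-D3(BJ)/def2-TZVP and 18.5 kcal/mol at ωB97M-V/def2-TZVP. Each value can also be held against the level of the geometries themselves. In electronic energy in the gas phase, the change from B3LYP-D3(BJ)/def2-SVP to B3LYP/6-31G(d)//B3LYP-D3(BJ)/def2-SVP raises the barrier, counted from the separated molecules, by 9.0 kcal/mol. Likewise, in electronic energy in the gas phase, the change from B3LYP-D3(BJ)/def2-SVP to M06-2X/def2-TZVP//B3LYP-D3(BJ)/def2-SVP raises the barrier, counted from the separated molecules, by 8.3 kcal/mol. In the same way, in electronic energy in the gas phase, the change from B3LYP-D3(BJ)/def2-SVP to PBE0-D3(BJ)/def2-TZVP//B3LYP-D3(BJ)/def2-SVP raises the barrier, counted from the separated molecules, by 3.6 kcal/mol.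

Does a continuum around the molecules move the barrier? Going from the gas phase to a conductor-like polarizable continuum model of acetonitrile at B3LYP-D3(BJ)/def2-SVP, in electronic energy, raises the barrier, counted from the separated molecules, by 1.9 kcal/mol, and going from the gas phase to the SMD (solvation model based on density) continuum model of acetonitrile at B3LYP-D3(BJ)/def2-SVP, in electronic energy, moves the barrier, counted from the separated molecules, by 0.9 kcal/mol: the two values count as about the same. For the second solvent, going from the gas phase to a conductor-like polarizable continuum model of toluene at B3LYP-D3(BJ)/def2-SVP, in electronic energy, raises the barrier, counted from the separated molecules, by 1.1 kcal/mol, and going from the gas phase to the SMD (solvation model based on density) continuum model of toluene at B3LYP-D3(BJ)/def2-SVP, in electronic energy, moves the barrier, counted from the separated molecules, by 0.6 kcal/mol: the two values count as about the same.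

Where does the step lead? The step has a -19.8 kcal/mol reaction energy at ωB97M-V/def2-TZVP//B3LYP-D3(BJ)/def2-SVP in the gas phase, in electronic energy, between the minima at the two ends of the path. The path shows a -13.9 kcal/mol reaction energy at B3LYP-D3(BJ)/def2-SVP in the gas phase, in electronic energy, between the minima at the two ends of the path.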